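`O=[C:2](C[CH:8](O)[CH:7]=O)[OH:6]>>O=[C:2]1C[CH:8]1O.O=[CH:7][OH:6]` is the first reaction; `[H]/N=[CH:5]\[N:4](C)[CH2:3]C>>C/[N:4]=[CH:3]/C.N=[CH2:5]` is the second reaction. Which stands higher, the barrier of the hydroxy aldehyde acid that sheds formic acid or that of the amidine that sheds methanimine, and how does the gap between the two differ from electronic energy to free energy?

The first reaction starts from an open chain of four carbon atoms with a different group at each end. One end is a carboxylic acid group: C2 carries a carbonyl oxygen and the hydroxyl oxygen O6. A methylene carbon joins C2 to C8, which bears a hydroxyl group and one hydrogen. C7, the other end of the chain, is an aldehyde carbon bound to C8. Two bonds form in the first reaction and two break. C8-C2 and C7-O6 form; C8-C7 and C2-O6 break. Atom by atom, the drawing is easy to read. C8 keeps its hydrogen, its hydroxyl oxygen and the methylene carbon, and its fourth partner changes from C7 to C2. C2 keeps its carbonyl oxygen and the methylene carbon, and its third partner changes from O6 to C8. C7 keeps its oxygen and its hydrogen, and its third partner changes from C8 to O6. The atoms around C7 now make up formic acid. The new bond at C2 closes a ring of three carbon atoms: C2, the methylene carbon and C8. The ring is a cyclopropanone with the hydroxyl group on C8. An open chain with an aldehyde and a carboxylic acid group has become a ring ketone and formic acid. At the transition state the reacting atoms C8, C2, O6 and C7 form a ring of four atoms. The hydrogens of the acid stay on the atoms that carry them in the drawing: the methylene carbon, C8, C7 and the two hydroxyl oxygens.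

The second reaction starts from an amidine. C5 carries one hydrogen, a double bond to a nitrogen with a hydrogen of its own, and a single bond to N4. N4 bears a methyl group and an ethyl group, and C3 is the methylene carbon of that ethyl group, with H3 among its hydrogens. One bond forms in the second reaction and two break. C5-H3 forms; C3-H3 and N4-C5 break; C3-N4 rises to a double bond. C5 keeps its hydrogen and its double bond to nitrogen, and its third partner changes from N4 to the former H3. The atoms around C5 now make up methanimine. C3 keeps its methyl group and its other hydrogen, and N4 keeps its methyl group, which gives an imine with a methyl group at each end of the new double bond. At the transition state the reacting atoms C3, N4, C5 and H3 form a ring of four atoms. Hydrogens in the amidine sit on both methyl groups, on C3, on C5 and on the terminal nitrogen.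

Every species in both drawings is neutral. In each reaction one atom passes from one carbon to another across the ring of the transition state: an oxygen in the first reaction, a hydrogen in the second reaction. The first reaction closes a ring, and the second reaction closes none and ends with a new carbon-nitrogen double bond. The acid holds oxygen as its sole heteroatom, the amidine nitrogen. For the acid and the amidine side by side, one or more of the bonds that form or break in the second reaction end at a hydrogen atom, in the first reaction none does; both start from one molecule and end as more than one; the two are paired because their electronic barriers lie within 5.0 kcal/mol, their heavy atoms within three, they share no molecule and are not of one class.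

The level is ωB97M-V/def2-TZVP on geometries from B3LYP-D3(BJ)/def2-SVP in the gas phase throughout; each barrier is counted from the minimum at the reactant end of the path. Temperature 298.15 K; zero-point and thermal terms from a frequency calculation at B3LYP-D3(BJ)/def2-SVP. From electronic energy to free energy, the first reaction's barrier in kcal/mol reads 99.8 (electronic energy), 96.8 (zero-point energy added), 96.6 (enthalpy), 97.9 (free energy, harmonic, 1 atm), 97.4 (free energy, low modes after Grimme, 1 M). The second reaction's barrier in kcal/mol: electronic energy 98.6; with zero-point energy 92.8; enthalpy 92.9; free energy (harmonic, 1 atm) 93.2; free energy (low modes after Grimme, 1 M) 92.9. Moving the standard state from 1 atm to 1 M leaves both free-energy barriers as they are: in each reaction one species goes in and one saddle point comes out. The low modes' treatment after Grimme moves the first reaction's barrier by about -0.5 and the second's by about -0.2 kcal/mol in the last step, apart from the standard state.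

In electronic energy the first reaction's barrier is the higher by 1.2 kcal/mol, in free energy (low modes after Grimme, 1 M) by 4.5 kcal/mol: the gap has grown by 3.3 kcal/mol. Step by step, the first reaction's barrier less the second's changes by +2.8 with zero-point energy, by -0.3 on the way to enthalpy, by +1.0 on the way to free energy and by -0.2 kcal/mol in the last step; a plus raises the first reaction's barrier against the second's. The largest of the four parts is that of zero-point energy; that step leads in 81 of every 100 pairs of this kind (a hydrogen at the changing bonds in one reaction alone; both from one molecule to more than one) chosen as this one is, computed alike, in which one step leads at all. Zero-point energy shifts the second reaction's barrier by -5.8 and the first reaction's by -3.0 kcal/mol; the lower of the two steps is the second reaction's.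

In the second reaction, C3-H3 sits on the methylene carbon of the ethyl group, right next to N4. Before anything changes the first reaction has six bonds to hydrogen as drawn, the second ten. Above 2,500 cm-1 the first reaction has six modes in the reactant and six at the saddle point, the second ten and nine; in both the first count equals the number of bonds to hydrogen atoms; in the second reaction one bond to hydrogen breaks, C3-H3, and one such mode is missing at the saddle point; in the first reaction none breaks and none is missing. The modes above 2,500 cm-1 move the first reaction's barrier by +0.5 and the second's by -4.3 kcal/mol: the second reaction's part is the lower; all other modes together move the first's by -3.5 and the second's by -1.5 kcal/mol. As in 82 of 100 pairs of this kind, the reaction with a hydrogen among the atoms whose bonds form or break has the lower zero-point step; this share is counted over all pairs of the kind, and asks only which zero-point step is the lower. In the second reaction one stretch of a bond to hydrogen, a mode above 2,500 cm-1, is there in the reactant and not at the saddle point: that of the bond that breaks; its zero-point energy comes off the barrier; all other modes together close again 2.0 kcal/mol of the gap of 4.8 kcal/mol that the modes above 2,500 cm-1 put between the two zero-point steps.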